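Two bonds have to be made in `O=c1o[cH:3][cH:7][cH:9][cH:2]1.O=C/[CH:1]=[CH:4]/Cl>>O=C[C@H:1]1[C@H:3]2OC(=O)[C@H:2]([CH:9]=[CH:7]2)[C@@H:4]1Cl`: C2-C4 and C3-C1. As drawn, from left to right, this step is a Diels-Alder reaction of a 2-pyrone with an alkene. On the left stands a six-membered ring lactone, made up of a ring oxygen, a ring carbonyl carbon and the four carbons C3, C7, C9 and C2, each carrying one hydrogen. C3 is bonded to the ring oxygen, C2 to the carbonyl carbon, and these two are the ends of the run of four carbons. Its partner is an open-chain aldehyde of three carbons with the double bond C4-C1: C1 carries the aldehyde group and C4 the chlorine, drawn trans across that double bond, and each of the two has one hydrogen. C2 is tied to the chlorine-bearing C4, and C3 to the aldehyde-bearing C1. On the right stands one bicyclic lactone. Its new six-membered carbon ring runs C1, C3, C7, C9, C2, C4, and the lactone oxygen and carbonyl carbon bridge C3 and C2 across it. C1, C2, C3 and C4 are each drawn with a defined configuration. No atom leaves, and no bond is lost outright. C4-C1 drops to a single bond, as do C2-C9 and C7-C3, and C9-C7 rises to a double bond. Reaction energies are differences between the separate, relaxed molecules of the two sides; the two levels differ in how the energy is computed, not in the structures: the geometries are those of B3LYP-D3(BJ)/def2-SVP; the energies are electronic, in the gas phase. This step's reaction energy reads -23.1 kcal/mol at M06-2X/def2-TZVP and -27.4 kcal/mol at ωB97M-V/def2-TZVP: a shift of -4.3 kcal/mol. Among the 317 steps counted for this class, shifts run from -4.7 kcal/mol to -3.5 kcal/mol in eight cases of ten, with a median of -4.1 kcal/mol; this step is among those counted and lies inside that span. For a further step in this class, take 4.1 kcal/mol off the value at M06-2X/def2-TZVP, and the result estimates that step's reaction energy at ωB97M-V/def2-TZVP, allowing 0.6 kcal/mol, that span's farthest reach from its median; the margin is on the shift between the two levels alone, not on how accurate either level is. Worked on this step, -23.1 kcal/mol less 4.1 kcal/mol makes -27.2 kcal/mol, against -27.4 kcal/mol at ωB97M-V/def2-TZVP, a gap of 0.2 kcal/mol, inside the margin.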